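The forecaster judged the alkyne to be essentially unactivated at first sight of the structures. The reaction as drawn is `C(C)(CCNc1c2ccncc2nc(n1)SC[C:7]#[CH:3])C.[N:5](=[N+:6]=[N-:4])C1CCCCC1>>c1nccc2c(NCCC(C)C)nc(nc21)SC[c:7]1[n:4][n:6][n:5]([cH:3]1)C1CCCCC1`. Read left to right, the step is a cycloaddition of an azide to a terminal alkyne that gives the 1,4-triazole. The forecaster was given the drawings, the bonds that change, the method and what was asked, but no number.

What should the climb cost? The forecaster reasoned that the only substituent on the triple bond was a methylene group bearing the thioether sulfur. It thought that group mildly withdrawing and out of conjugation with the triple bond. The fused ring system and the amine side chain were thought to be too remote for much electronic effect. The forecaster assumed that the cyclohexyl group was a simple electron-releasing alkyl substituent. It expected the main cost to be the bending of azide and alkyne out of their linear shapes. The forecaster concluded that the energy released in forming the triazole would not remove that cost.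

Where should the forming bonds stand at the transition state? The forecaster reasoned that a strongly exothermic step should have an early transition state. It expected both forming bonds to be long there. The forecaster reasoned that N4 was the less hindered end of the azide and, mistakenly, that N4 carried more of the negative charge, which in an alkyl azide lies more on the substituted nitrogen, N5. It concluded that C7-N4 should be the shorter forming bond and C3-N5 the longer.

What is the barrier? Behind both energies and geometries stands OrbMol v2 (a neural network potential). The potential was fitted to ωB97M-V/def2-TZVPD. Energies and geometries both include a correction from a small network taught on like steps at the potential's target DFT level. Throughout, barriers are counted from the separated molecules, in gas-phase electronic energy. The reaction comes with a -74.9 kcal/mol reaction energy between the isolated, relaxed molecules of the two sides. The climb itself comes out as a barrier of 20.5 kcal/mol. The blind guess of 19.0 kcal/mol for the barrier lies 1.5 kcal/mol under the calculated value. One initial conformer underlies the barrier.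

What does the transition state look like in its bonds? Here charges and Wiberg bond orders come from GFN2-xTB. The two forming bonds carry a bond order of 0.27 for C3-N5 at the saddle and a bond order of 0.27 for C7-N4. The alkyne and azide bonds show a bond order of 2.57 for C3-C7, a bond order of 1.46 for N5-N6 and a bond order of 2.09 for N6-N4.

And the lengths of the forming bonds? The triazole ring of the product has C3-N5 measuring 1.35 Å at the path's end and C7-N4 at 1.36 Å at the path's end. The saddle point shows C3-N5 of length 2.13 Å. The guess of 2.21 Å for C3-N5 is 0.08 Å longer than the calculated value. At the inner alkyne carbon the calculation places C7-N4 at 2.14 Å at the saddle. The forecast of 2.07 Å for C7-N4 is 0.07 Å shorter than the calculated value.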